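`[CoH:5]<-1(<-[CH:1](C[C@@H]2[C@H](O)[C@H](O[C@H]2n2ccc([nH]c2=O)=O)CO)=[CH2:4]1)(<-[C-]#[O+])(<-[C-:3]#[O+])<-[P:2](C)(C)C`

Next to Co5 sit the hydride H5 and the alkene C1-C4, held side-on, and C1 carries a methylene link to a sugar ring. That ring holds a ring oxygen, a hydroxyl group, a hydroxymethyl group and a uracil attached through its ring nitrogen. The step reads as follows: `[CoH:5]<-1(<-[CH:1](C[C@@H]2[C@H](O)[C@H](O[C@H]2n2ccc([nH]c2=O)=O)CO)=[CH2:4]1)(<-[C-]#[O+])(<-[C-:3]#[O+])<-[P:2](C)(C)C>>[Co:5](<-[C-]#[O+])([CH2:4][CH2:1]C[C@H]1[C@H](n2c(=O)[nH]c(=O)cc2)O[C@H](CO)[C@H]1O)(<-[P:2](C)(C)C)<-[C-:3]#[O+]`. The ligands on Co5 at the start include trimethylphosphine and two carbon monoxide ligands. What happens here is a hydride shift from cobalt to the inner carbon of a bound alkene. In the end structure, C4 is drawn as an alkyl carbon on Co5, and the sugar and uracil keep their bonds. C1-H5 forms while Co5-H5 and Co5-C1 turn into an agostic contact. Both geometries and energies come from OrbMol v2 (a neural network potential); OrbMol v2 aims to copy ωB97M-V/def2-TZVPD, and a small network trained at that level on like steps corrected both geometries and energies. The drawing leaves several matters open. Which spin state does the path carry? All three points were computed with paired spins, as a singlet. How many arrangements of the ligands enter the account? One arrangement of the ligands was computed. Does another group of the molecule take a turn? No other reactive group of the molecule was tried. Where does the phosphine stand on the metal? At the start P2 stands opposite H5 on Co5, and at the end it still stands opposite H5. How does the alkene lie before the shift? At the start the alkene lies across the line from Co5 to H5, so its turn is part of the climb. What becomes of the moving hydrogen after the shift? At the end H5 and C1 are held by Co5 in an agostic contact, which the drawing leaves out. The bonds that take part in the shift come first. At the saddle point Co5-H5 measures 1.50 Å; it is 1.46 Å at the start and 1.63 Å at the end. At the transition state Co5-C1 stands at 2.14 Å; it is 2.08 Å at the start and 2.15 Å at the end. C1-H5 goes from 1.60 Å in the transition structure to 1.23 Å at the end, and Co5-C4 goes from 2.07 Å at the transition state to 1.97 Å at the end. Within the alkene unit, C1-C4 passes from 1.39 Å through 1.40 Å at the saddle to 1.47 Å. The remaining ligands follow. At the transition state Co5-P2 measures 2.15 Å; it is 2.23 Å at the start and 2.13 Å at the end. At the start Co5-C3 is 1.77 Å, at the saddle point 1.77 Å, at the end 1.81 Å. At the transition state the angle C4-Co5-H5 comes to 87°. The zero is the first minimum, with gas-phase electronic energy. The step climbs over a barrier of 6.7 kcal/mol. One starting conformer stands behind the barrier. The step ends 4.5 kcal/mol above its start, which leaves a return barrier of 2.2 kcal/mol. One barrier of the step, forward or back, is near the error of the method. Electronic energies include no zero-point energy, and a hydrogen moves in this step. Which carbon ends on cobalt was set by the drawing and not found by the calculation.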